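`N[CH:8]=O.[H]/[N:9]=[CH:4]/[CH:5]=[C:3]=C`

The bonds to be made and broken, C8-C3, N9-H8 and C8-H8, can be read off the labels of `N[CH:8]=O.[H]/[N:9]=[CH:4]/[CH:5]=[C:3]=C>>C=[C:3]([C:8](N)=O)/[CH:5]=[CH:4]\[NH2:9]`. The class of this step gathers steps that start from two molecules, drawn from a public data set and recomputed alike, in each of which, as here, a carbon-carbon bond forms, a hydrogen-nitrogen bond forms, a carbon-hydrogen bond breaks, a carbon-carbon single bond becomes a double bond, a carbon-carbon double bond becomes a single bond and a carbon-nitrogen double bond becomes a single bond. Membership goes by the changing bonds and by which of them share an atom, not by what else the molecules bear; the largest member has 9 non-hydrogen atoms. One molecule is formamide: C8 is its carbonyl carbon, carrying the oxygen, the amino group and H8. The other is an open chain of five heavy atoms, an imine joined to an allene. N9 bears one hydrogen and is double-bonded to C4, C4 and C5 carry one hydrogen each, and C5 is double-bonded to C3, the central allene carbon, whose second double bond runs to a methylene end. H8 moves from C8 to N9 as C8-H8 breaks and N9-H8 forms, and C8-C3 forms between the two molecules. Along the chain, N9-C4 drops to a single bond, C5-C4 rises to a double bond and C3-C5 drops to a single bond. At the saddle point the reacting atoms form a ring of six atoms: C8, H8, N9, C4, C5 and C3. In the product, N9 bears two hydrogens as an amino group on C4, and C3, double-bonded to its methylene end, carries C8 as a primary amide. Both barriers are electronic energies in the gas phase, counted from the separated molecules, on geometries from B3LYP-D3(BJ)/def2-SVP. The barrier of this step: 33.8 kcal/mol at B3LYP/def2-SVP; 27.4 kcal/mol at B3LYP-D3(BJ)/def2-SVP; the move, -6.4 kcal/mol. Its class, 51 steps computed alike, has a median of -6.1 kcal/mol for that change, with eight of ten from -7.5 kcal/mol to -5.0 kcal/mol: this step lies inside that span. What carries over to a next step computed alike is the barrier at B3LYP/def2-SVP plus the class's median, with an allowance of 1.4 kcal/mol, as an estimate of the barrier at B3LYP-D3(BJ)/def2-SVP: of the steps counted, eight of ten or more bear that out. This step's own barriers, 33.8 kcal/mol at B3LYP/def2-SVP and 27.4 kcal/mol at B3LYP-D3(BJ)/def2-SVP, differ by 6.4 kcal/mol; the sum with the median, 27.7 kcal/mol, is 0.3 kcal/mol off, within the allowance. This step is one of the 51 steps counted.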